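`CO[c:4]1o[cH:3][cH:8][cH:2]1.c1csc([CH:9]=[O:5])c1>>CO[C@:4]12O[C@H:3]([CH:8]=[CH:2]1)[C@@H:9](c1cccs1)[O:5]2`

`Br[c:4]1o[cH:3][cH:8][cH:2]1.c1csc([CH:9]=[O:5])c1>>Br[C@:4]12O[C@H:3]([CH:8]=[CH:2]1)[C@@H:9](c1cccs1)[O:5]2`

As drawn, from left to right, either reaction is a hetero-Diels-Alder reaction of a diene with a heterodienophile.

Same in both: the aldehyde partner, a thiophene ring with a formyl group on it, where C9 is the aldehyde carbon and O5 its oxygen, and the furan skeleton of the other partner. Going round that furan ring: C4, the ring oxygen, C3, C8, C2, back to C4. The diene is C4, C2, C8, C3, with double bonds drawn at C2-C4 and C3-C8. Two new bonds form, the same two in both reactions: C3-C9 and C4-O5. No bond breaks. C9-O5 drops to a single bond, C3-C8 and C2-C4 each drop to a single bond, and C8-C2 rises to a double bond. The one change: the methoxy member has a methoxy group on C4, the bromo member a bromo group there. The varied group sits directly on a reacting atom, C4, the atom that gains the new bond to O5, and it stays on C4 in the product. C3, at the opposite end of the diene, carries a hydrogen. Each product is a bridged bicycle: C3 and C4 are the bridgeheads, linked by the old ring oxygen, by C8-C2, and by C9-O5. C9 keeps its thiophene ring and its hydrogen.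

Both members' barriers are counted from the separated molecules; both media are asked on one set of geometries, optimised in the gas phase; gaps of 1.0 kcal/mol or less are left uncalled; electronic energy and the level B3LYP-D3(BJ)/def2-SVP hold for every barrier here.

The methoxy member's barrier stands at 16.5 kcal/mol and the bromo member's at 26.9 kcal/mol in the gas phase; the gap is 10.4 kcal/mol, and the lower barrier is the methoxy member's.

In a conductor-like polarizable continuum model of toluene, the methoxy member has a barrier of 17.2 kcal/mol and the bromo member one of 27.2 kcal/mol, a gap of 10.0 kcal/mol with the methoxy member as the lower.

From the gas phase to the conductor-like model of toluene the methoxy member's barrier moves by +0.7 kcal/mol and the bromo member's by +0.3 kcal/mol; the bromo member's barrier less the methoxy member's makes a gap of +10.4 kcal/mol before the change and of +10.0 kcal/mol after, a move of 0.4 kcal/mol.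

Over 507 counted pairs, made of 515 reactions of this class, 0.5 kcal/mol is the median size of a barrier's move and 0.3 kcal/mol that of a gap's; eight of ten gaps move by 0.7 kcal/mol or less; the order that is called in the gas phase, in 355 pairs, stands in the conductor-like model of toluene in 337, is turned round in none and is too close to call in 18; this pair is among those counted.

Where a further pair of the class comes in, carry the gap over from the gas phase to the conductor-like model of toluene unchanged and allow 0.7 kcal/mol, which covers eight cases of ten; a barrier by itself moves by 0.5 kcal/mol in the median, more than a gap (0.3 kcal/mol) but less than twice as far; how true the continuum model is lies outside these numbers.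

With 0.4 kcal/mol, the move of this pair's gap lies within the 0.7 kcal/mol that eight of ten keep; the methoxy member has the lower barrier in the gas phase and in the conductor-like model of toluene alike: the order holds.

How often such an estimate holds was counted on some computed cases of the class; for further cases it may hold less often.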